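In the nitrone `COC(=O)C[N+:4](=[CH2:5])[O-:6]`, the reacting end C5 is a bare methylene carbon joined by a double bond to the positively charged nitrogen N4. The formal negative charge sits on O6, and N4 also bears a methylene group that carries the methyl ester. In the alkyne `FC(F)[C:3]#[CH:9]`, the triple bond joins C9, which bears a hydrogen, to C3, which bears the difluoromethyl group. The ester group stands on neither C5 nor O6, and the alkyne has two ends that can be told apart.

Two ring closures can therefore join these molecules, and two bonds form on each path. On the substituted carbon at oxygen path, C5 bonds to C9 and O6 bonds to C3: `COC(=O)C[N+:4](=[CH2:5])[O-:6].FC(F)[C:3]#[CH:9]>>COC(=O)C[N:4]1[CH2:5][CH:9]=[C:3](C(F)F)[O:6]1`. On the substituted carbon at carbon path, C5 bonds to C3 and O6 bonds to C9: `COC(=O)C[N+:4](=[CH2:5])[O-:6].FC(F)[C:3]#[CH:9]>>COC(=O)C[N:4]1[CH2:5][C:3](C(F)F)=[CH:9][O:6]1`. In both products C5-N4 drops to a single bond, and the triple bond between C3 and C9 drops to a double bond. Each product has a five-membered ring. In the first the ring runs from N4 through C5, C9 and C3 to O6, with the difluoromethyl group on the ring carbon bonded to O6. In the second it runs from N4 through C5, C3 and C9 to O6, with that group on the ring carbon bonded to C5.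

Which alkyne carbon should meet O6? The forecaster judged that the bare C5 and the distant ester group would leave the question to electronics and to a small cost at C3. The forecaster reasoned that the difluoromethyl group would polarize the alkyne through induction alone, and it thought that this polarization would stay modest. The forecaster argued that a strong withdrawing group would push C3 toward C5, but it judged that this group would pull too weakly for that. The forecaster reasoned that the carbon-carbon bond would form best at the unsubstituted end C9, while it expected that the looser carbon-oxygen bond would take the substituent at C3 with a small penalty. It also expected that this arrangement would keep the difluoromethyl group away from the new carbon-carbon bond. The forecaster expected that the substituted carbon at oxygen path would have the lower barrier.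

Unless something else is named, an energy here is an electronic energy at ωB97M-V/def2-TZVP on geometries from B3LYP-D3(BJ)/def2-SVP in the gas phase, and a barrier is counted from the separated molecules. The blind forecast that the substituted carbon at oxygen path would have the lower barrier does not hold: the barrier in electronic energy above the separated molecules at ωB97M-V/def2-TZVP//B3LYP-D3(BJ)/def2-SVP in the gas phase on the substituted carbon at carbon path, 7.5 kcal/mol, and that on the substituted carbon at oxygen path, 6.6 kcal/mol, are about the same.

Each path has its own transition state, and in both the reacting atoms C5, N4, O6, C3 and C9 form a ring of five atoms. The lengths to look at are those of the two new bonds. The structure that joins C5 to C9 shows C5-C9 at 2.20 Å and O6-C3 at 2.15 Å at the transition state of the substituted carbon at oxygen path. The structure that joins C5 to C3 shows C5-C3 at 2.27 Å and O6-C9 at 2.10 Å at the transition state of the substituted carbon at carbon path.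

The bond orders are of Wiberg's kind, in the IAO basis, at B3LYP-D3(BJ)/def2-SVP. These bond orders tell how far each new bond has come. For the first structure, C5-C9 stands at 33% of its change in bond order at the transition state of the substituted carbon at oxygen path, and O6-C3 stands at 26% of its change in bond order. For the second, C5-C3 stands at 28% of its change in bond order at the transition state of the substituted carbon at carbon path, and O6-C9 stands at 28% of its change in bond order.

Now the two barriers side by side: the barrier in electronic energy above the separated molecules at ωB97M-V/def2-TZVP//B3LYP-D3(BJ)/def2-SVP in the gas phase of the substituted carbon at oxygen path and that of the substituted carbon at carbon path lie 0.9 kcal/mol apart, which counts as about the same. The substituted carbon at oxygen path and the substituted carbon at carbon path lie too close to name a winner.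

What of the structures at these two saddle points? C5-C3 and O6-C9 are about equally far along at the transition state of the substituted carbon at carbon path. The transition state is early in both paths.

The two products have their own energies: the reaction energy in electronic energy between the separate, relaxed molecules of the two sides at ωB97M-V/def2-TZVP//B3LYP-D3(BJ)/def2-SVP in the gas phase on the substituted carbon at oxygen path, -57.3 kcal/mol, is higher than that on the substituted carbon at carbon path, -59.2 kcal/mol. The method behind the geometries has its own pair of barriers: the barrier in electronic energy above the separated molecules at B3LYP-D3(BJ)/def2-SVP in the gas phase on the substituted carbon at carbon path, 2.4 kcal/mol, is higher than that on the substituted carbon at oxygen path, 0.8 kcal/mol.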